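`c1c(C)c(N2C[CH2:2][N:6]([C:3](=[O:1])[CH2:4]CS(=O)(=O)c3c4scnc4ccc3)[CH2:5]C2)c(Cl)cn1`

Beside the moving bond stand, on one side, the carbonyl carbon C3 with its oxygen O1 and the methylene carbon C4, and on the other, the ring nitrogen N6 with the ring methylene carbons C2 and C5. All of these atoms belong to this piperazine amide: `c1c(C)c(N2C[CH2:2][N:6]([C:3](=[O:1])[CH2:4]CS(=O)(=O)c3c4scnc4ccc3)[CH2:5]C2)c(Cl)cn1`

What happens here is a turn about the bond from carbon to nitrogen in a tertiary amide. Each of C2 and C5 leads through a further methylene to the far ring nitrogen, which bears a pyridine through the ring carbon opposite the pyridine nitrogen. A chlorine and a methyl group flank that point of attachment. From C4 the acyl chain runs through another methylene to a sulfonyl group, which sits on the benzene ring of a benzothiazole, next to the fusion carbon that carries the ring sulfur. A neural network potential named OrbMol v2 produced both energies and geometries.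

The motion concerns the acyl group, which turns as a unit about C3-N6 while the piperazine ring stays attached at N6. C2 and C5 trade places: C2 is on the side of O1 in the form it leaves, C5 in the form it reaches. The drawing makes C2 and C5 equivalent: the two ends differ only in how the rest is folded.

The drawing leaves several matters open. On which side of the carbonyl do the ring carbons pass? What does N6 do while the bond turns? What becomes of the bonds at C3? How much energy does the passage take, and do the two ends lie level?

Torsions trace the path. The torsion angle O1-C3-N6-C2 reads 58° at the saddle point, against about -5° in the form it leaves and about 175° in the form it reaches. The torsion O1-C3-N6-C5 passes from about -160° through -64° at the saddle point to about 5°. At the saddle point C2 and C5 straddle the carbonyl plane and lean toward O1.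

Attention then passes to the nitrogen. In the form it leaves the total of the bond angles around N6 is 357°, at the transition state about 330°, in the form it reaches 359°. In the form it leaves C3-N6 is 1.36 Å, at the transition state 1.44 Å, in the form it reaches 1.36 Å.

The carbonyl carbon carries the remaining changes. C3-O1 is 1.22 Å in the form it leaves, 1.20 Å in the transition state and 1.22 Å in the form it reaches. C3-C4 is 1.53 Å in the form it leaves, 1.51 Å in the transition state and 1.53 Å in the form it reaches.

OrbMol v2 was fitted to ωB97M-V with def2-TZVPD. The energies follow on one common footing. Gas-phase electronic energy is meant, counted from the starting minimum. The path passes through a saddle point 16.8 kcal/mol above the start. The barrier belongs to one initial conformer. The end lies 1.2 kcal/mol above the start. That leaves 15.6 kcal/mol for the reverse step. Only one of the two ways over the top was computed.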